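In `C1CC([C@H:1]([O:4][CH:2]=[CH2:3])[CH:5]=[CH2:6])C1` the carbon C1 carries four different things: a cyclobutyl ring, the ether oxygen O4, a hydrogen and the vinyl group that begins at C5. On the other side of O4 sits a second vinyl group, made of C2 and C3. The two open methylene ends are C3 and C6.

What has to happen to reach `C1CC(/[CH:1]=[CH:5]\[CH2:6][CH2:3][CH:2]=[O:4])C1`? C3-C6 forms and O4-C1 breaks. C2-O4 rises to a double bond, which makes the aldehyde, and C1-C5 rises to a double bond next to the cyclobutyl ring. C3-C2 drops to a single bond, and C5-C6 drops to a single bond. At the transition state the reacting atoms form a ring of six atoms, in the boat shape.

How high would one put this from the structures alone? The forecaster reasoned that a carbonyl double bond and a carbon-carbon single bond are won at the cost of weaker bonds, so that energy should be released. It thought the cyclobutyl group would change the new alkene's energy hardly at all. For the barrier the forecaster started from what it expected of the unsubstituted chair. It reasoned that the substituent on C1 would help the departing carbon, and that the boat shape should cost a penalty on top.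

A convention comes before any energy: what follows is electronic energy at ωB97M-V/def2-TZVP on geometries from B3LYP-D3(BJ)/def2-SVP in the gas phase wherever nothing else is named, with each barrier counted from the reactant at its lowest located minimum. For the climb to the boat saddle point the calculation finds a barrier of 37.0 kcal/mol in electronic energy above the reactant at its lowest located minimum at ωB97M-V/def2-TZVP//B3LYP-D3(BJ)/def2-SVP in the gas phase. On that climb, the blind forecast of 32.0 kcal/mol for the barrier in electronic energy above the reactant at its lowest located minimum at ωB97M-V/def2-TZVP//B3LYP-D3(BJ)/def2-SVP in the gas phase was 5.0 kcal/mol too low. The blind forecast of -17.0 kcal/mol for the reaction energy in electronic energy between the separate, relaxed molecules of the two sides at ωB97M-V/def2-TZVP//B3LYP-D3(BJ)/def2-SVP in the gas phase was 1.2 kcal/mol too low, which counts as a hit.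

What do the other kinds of energy make of the same saddle point? With vibrations included, going from electronic energy to electronic energy with zero-point energy at B3LYP-D3(BJ)/def2-SVP in the gas phase lowers the barrier, counted from the reactant at its lowest located minimum, by 1.3 kcal/mol. Next, going from electronic energy to enthalpy at B3LYP-D3(BJ)/def2-SVP in the gas phase lowers the barrier, counted from the reactant at its lowest located minimum, by 1.7 kcal/mol. The free energy comes out as a barrier of 36.4 kcal/mol in free energy (harmonic, 1 atm) above the reactant at its lowest located minimum at ωB97M-V/def2-TZVP//B3LYP-D3(BJ)/def2-SVP in the gas phase. With the low modes treated differently the result is a barrier of 36.3 kcal/mol in free energy (low modes after Grimme, 1 atm) above the reactant at its lowest located minimum at ωB97M-V/def2-TZVP//B3LYP-D3(BJ)/def2-SVP in the gas phase. The standard state of a free energy for dissolved species is a fixed reference concentration in place of a fixed reference pressure. Quoted that way, the step has a barrier of 36.4 kcal/mol in free energy (harmonic, 1 M) above the reactant at its lowest located minimum at ωB97M-V/def2-TZVP//B3LYP-D3(BJ)/def2-SVP in the gas phase.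

What do other levels give on the same geometries? Side by side, keeping the structures of the saddle point and of the minima on both sides as B3LYP-D3(BJ)/def2-SVP gave them, the barrier in electronic energy above the reactant at its lowest located minimum in the gas phase is 29.9 kcal/mol at B3LYP-D3(BJ)/def2-SVP, 37.7 kcal/mol at M06-2X/6-311+G(d,p), 32.3 kcal/mol at PBE0-D3(BJ)/def2-TZVP, 37.9 kcal/mol at ωB97X-D/def2-SVP and 37.0 kcal/mol at ωB97M-V/def2-TZVP.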